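`CC(C)(C)[C:3](/[CH:9]=[CH:8]\[CH:1]=[CH:5]\C)=[C:6]=O`

A tert-butyl group sits on C3, next to the ketene carbon C6, and a methyl group sits on C5, at the end of the diene: `CC(C)(C)[C:3](/[CH:9]=[CH:8]\[CH:1]=[CH:5]\C)=[C:6]=O>>CC(C)(C)[C:3]1=[CH:9][CH:8]=[CH:1][C@H:5](C)[C:6]1=O`. As drawn, from left to right, this step is a six-electron ring closure of a dienylketene to a cyclohexa-2,4-dienone. The reactant `C/[CH:5]=[CH:1]/[CH:8]=[CH:9]\[C:3](=[C:6]=O)C(C)(C)C` is an open-chain ketene in which C6 is doubly bonded to both oxygen and C3. Along the chain, C3 is singly bonded to C9, C9 is doubly bonded to C8, C8 is singly bonded to C1, and C1 is doubly bonded to C5. Each of C9, C8 and C1 carries one hydrogen, and C5 carries one hydrogen beside its methyl group. The product `C[C@H:5]1[CH:1]=[CH:8][CH:9]=[C:3](C(C)(C)C)[C:6]1=O` is a cyclic ketone with six carbon atoms in its ring. The one new bond is C6-C5, which closes the ring, and no bond between two atoms is gone outright. C6-C3, C9-C8 and C1-C5 each drop to a single bond, and C3-C9 and C8-C1 each rise to a double bond. In the product, C5 has four single bonds, to C1, C6, the methyl group and hydrogen, and the drawing gives it a defined configuration. Only the level of the energy changes: the geometries are those of B3LYP-D3(BJ)/def2-SVP; each reaction energy is taken between the reactant and the product, each at its lowest located minimum; all energies are electronic energies in the gas phase. From B3LYP-D3(BJ)/def2-SVP to B3LYP-D3(BJ)/def2-TZVP this step's reaction energy goes from -25.9 kcal/mol to -21.5 kcal/mol: a shift of +4.4 kcal/mol. Over 127 counted steps of this class, shifts run from +2.5 kcal/mol to +4.2 kcal/mol in eight cases of ten, with a median of +3.3 kcal/mol; this step, one of those counted, lies over that span. With a further step of this class in hand, the class's rule gives its reaction energy at B3LYP-D3(BJ)/def2-TZVP as the one at B3LYP-D3(BJ)/def2-SVP plus 3.3 kcal/mol, allowing 0.9 kcal/mol (how far the span above reaches from its median); the margin tells how well the one level can stand in for the other in this class, not how accurate either is. For this step the rule yields -25.9 kcal/mol plus 3.3 kcal/mol, that is -22.6 kcal/mol, where B3LYP-D3(BJ)/def2-TZVP gives -21.5 kcal/mol, 1.1 kcal/mol away, outside the margin.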